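The starting molecule is a dithiocarbonate ester: a methylthio group and a thiocarbonyl sulfur sit on one carbon, whose oxygen carries a methylene group attached to a cyclopentane ring.

`CS[C:9](=[S:5])[O:4][CH2:8][CH:1]1CCCC1>>CS[C:9]([SH:5])=[O:4].C1CC[C:1](=[CH2:8])C1`

In this step H1-S5 forms, while H1-C1 and C8-O4 break. The reacting atoms form a ring of six atoms at the transition state, and the drawn products are a thiol acid ester and methylenecyclopentane.

For the two product molecules, where the path ends, the product molecules lie side by side in one complex.

The Wiberg bond orders (IAO basis, at B3LYP-D3(BJ)/def2-SVP) of the bonds that change, each at the reactant end of the path, at the transition state and at the product end: H1-S5 0.00, 0.30, 0.92; H1-C1 0.93, 0.58, 0.02; C8-O4 0.89, 0.35, 0.00; C1-C8 1.00, 1.31, 1.89; O4-C9 1.14, 1.50, 1.78; C9-S5 1.61, 1.30, 1.06.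

C8-O4 is the bond between the methylene carbon and the ester oxygen, and H1-S5 joins the hydrogen of the ring carbon to the thiocarbonyl sulfur. In the calculation, among the bonds that form or break the one furthest along at the transition state is C8-O4, which breaks, at 61% of its change in bond order; the one least far along is H1-S5, which forms, at 32%.

The synchronicity at the transition state is 0.80: it is counted only over the bonds that form or break (H1-S5, H1-C1 and C8-O4), not over those that only change their order, and 1 would mean that all of them have gone through the same share of their change in bond order.

In e, and once more in the order reactant end of the path, transition state, product end, the named atoms bear these IAO charges, at B3LYP-D3(BJ)/def2-SVP: H1 0.13, 0.17, 0.12; C1 -0.10, -0.12, 0.04; C8 -0.04, -0.05, -0.33; O4 -0.30, -0.41, -0.41; C9 0.00, 0.08, 0.13; S5 -0.19, -0.20, -0.02.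

O4 is the oxygen that stands between the methylene group and the thiocarbonyl carbon in the drawing, and it is the carbonyl oxygen of the sulfur-bearing product. According to the computed charges, the largest shift toward negative charge among the named atoms on the way to the transition state is O4's: 0.11 e.

Most of the shift in charge on the named atoms comes after the transition state.

The Wiberg orders of an atom's own changing bonds, summed at the reactant end of the path, then at the transition state, then at the product end: O4 (C8-O4 and O4-C9): 2.03, 1.85, 1.78, with a value at the transition state that is neither its lowest nor its highest by as much as 0.10.

For the passage of H1 from the ring carbon to the sulfur through the six-membered ring, the calculation finds a barrier of 43.4 kcal/mol in electronic energy above the reactant at its lowest located minimum at ωB97M-V/def2-TZVP//B3LYP-D3(BJ)/def2-SVP in the gas phase.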